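`C[S:2]C.CO[CH2:5][Br:1]`

Two methyl groups sit on S2 in the sulfide `C[S:2]C`. C5 in `CO[CH2:5][Br:1]` is a methylene carbon bonded to bromine Br1 and to the oxygen of a methoxy group. The reaction as drawn is `C[S:2]C.CO[CH2:5][Br:1]>>CO[CH2:5][S+:2](C)C.[Br-:1]`. S2-C5 forms and C5-Br1 breaks, so sulfur ends with three carbon neighbours and a positive formal charge, and bromine leaves as bromide. The methyl groups on S2 and the methoxy group stay bonded as they were. The step drawn here, read from left to right, is a bimolecular alkylation of a sulfide by an alkyl halide to a sulfonium salt.

What might one expect from the oxygen on C5? The forecaster reasoned that its lone pair would delocalise into the vacancy developing as bromide departed. It argued that C5 could then tolerate a large positive charge. The forecaster expected a small barrier, since the oxygen would pay for that charge. It concluded that C5-Br1 should change before S2-C5, which would form only once bromine was largely detached. The forecaster concluded that a small barrier and a step not strongly uphill would put the transition state early. It pictured two stages, with bromide departing and sulfur then capturing the stabilised cation.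

What do the energies along the path refer to? Barriers are counted from the complex of the two partners; unless something else is named they are given in electronic energy, in a conductor-like polarizable continuum model of acetonitrile, at B3LYP-D3(BJ)/ma-def2-SVP (with p functions on hydrogen); the geometries were optimised in that medium too. And the strength of a bond? By bond order is meant the Wiberg bond order in the IAO basis.

S2 and Br1 are both bonded to C5 somewhere in this step, so C5 is the atom to watch. Take S2-C5 and C5-Br1: at 1% of the stretch of the path in which the bonds change the electronic energy at B3LYP-D3(BJ)/ma-def2-SVP (with p functions on hydrogen) in a conductor-like polarizable continuum model of acetonitrile is 1.2 kcal/mol above the complex of the two partners, with S2-C5 at 3.28 Å (bond order 0.02), C5-Br1 at 2.17 Å (0.75).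

Where does the transition state lie? The transition state comes at 46% of the stretch of the path in which the bonds change. As for its character, the blind forecast that the transition state would be early does not hold: judged by how far the bond changes have come at the transition state, 46% on average (under 40% early, over 60% late), the transition state is central; the per cent of the stretch says where it lies on the way, which is another measure.

How high is it? The calculation finds a 9.4 kcal/mol barrier in electronic energy above the complex of the two partners at ωB97M-V/def2-TZVP//B3LYP-D3(BJ)/ma-def2-SVP (with p functions on hydrogen) in a conductor-like polarizable continuum model of acetonitrile. Beside that stands a 5.4 kcal/mol barrier in electronic energy above the complex of the two partners at B3LYP-D3(BJ)/ma-def2-SVP (with p functions on hydrogen) in a conductor-like polarizable continuum model of acetonitrile. The blind forecast of 7.0 kcal/mol for the barrier in electronic energy above the complex of the two partners at B3LYP-D3(BJ)/ma-def2-SVP (with p functions on hydrogen) in a conductor-like polarizable continuum model of acetonitrile lies 1.6 kcal/mol over the calculated value and counts as a hit.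

Do S2-C5 and C5-Br1 change together or one after the other? C5-Br1 is half changed at 33% of the stretch of the path in which the bonds change, and S2-C5 is half changed at 66% of that stretch. C5-Br1 is further along than S2-C5 at the transition state. On the sequence, the blind forecast that C5-Br1 would change before S2-C5 along the path holds: along the path C5-Br1 changes before S2-C5.

Does the path run in one stage or in two? The forecast that the path would run in two stages does not hold: the path has a single stage.

How do S2-C5 and C5-Br1 stand at the close of the stretch? At 100% of the stretch of the path in which the bonds change the electronic energy at B3LYP-D3(BJ)/ma-def2-SVP (with p functions on hydrogen) in a conductor-like polarizable continuum model of acetonitrile is 1.5 kcal/mol below the complex of the two partners, with S2-C5 at 1.97 Å (bond order 0.80), C5-Br1 at 3.32 Å (0.02). At 100% of that stretch the path is not yet at its end: the energy there lies 4.7 kcal/mol above the minimum at the product end of the path. The calculation gives a -6.2 kcal/mol reaction energy in electronic energy between the minima at the two ends of the path at B3LYP-D3(BJ)/ma-def2-SVP (with p functions on hydrogen) in a conductor-like polarizable continuum model of acetonitrile.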